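Two bonds have to be made and two broken in `COC(=O)C[NH2+:5][BH3-:1].C1CC1[N:8]=[CH2:9]>>COC(=O)C[NH:5][BH2:1].C1CC1[NH:8][CH3:9]`: H5-N8 and H1-C9 form, while H5-N5 and B1-H1 break. As drawn, from left to right, this step is a transfer of two hydrogens from an amine borane to an imine.

Look at where the two hydrogens start. H5 sits on N5, the nitrogen that carries the methylene and the methyl ester group and, as drawn, a formal plus charge. H1 sits on B1, which carries the formal minus charge. The imine offers an atom for each: N8, which bears the three-membered ring, takes H5, and C9, the methylene end, takes H1. C9-N8 drops to a single bond, so the imine leaves as the amine `CNC1CC1`. The other partner ends as `[BH2:1][NH:5]CC(=O)OC`, where B1 keeps two hydrogens, N5 keeps one, and neither atom has a formal charge.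

A chemist reading this step has three questions. How high is the barrier? How far does that number differ from level to level? And what does the dispersion term do to it?

The saddle point and the minima on both sides were optimised at B3LYP-D3(BJ)/def2-SVP, and each other level here is a single point on those structures. The level is B3LYP-D3(BJ)/def2-SVP in the gas phase, the energies are given in electronic energy and a barrier is counted from the separated molecules, unless something else is named. The geometry's own level gives a barrier of 5.4 kcal/mol at B3LYP-D3(BJ)/def2-SVP in the gas phase, in electronic energy, above the separated molecules. Leaving the dispersion term out of the energy gives a barrier of 12.3 kcal/mol at B3LYP/def2-SVP//B3LYP-D3(BJ)/def2-SVP in the gas phase, in electronic energy, above the separated molecules. Keeping that functional and changing the basis set brings a barrier of 10.8 kcal/mol at B3LYP-D3(BJ)/def2-TZVP//B3LYP-D3(BJ)/def2-SVP in the gas phase, in electronic energy, above the separated molecules. A second functional on the original basis set comes out at a barrier of 7.5 kcal/mol at ωB97X-D/def2-SVP//B3LYP-D3(BJ)/def2-SVP in the gas phase, in electronic energy, above the separated molecules. A third functional remains, in two basis sets. One of them gives a barrier of 11.8 kcal/mol at M06-2X/6-311+G(d,p)//B3LYP-D3(BJ)/def2-SVP in the gas phase, in electronic energy, above the separated molecules, and the other gives a barrier of 13.1 kcal/mol at M06-2X/def2-TZVP//B3LYP-D3(BJ)/def2-SVP in the gas phase, in electronic energy, above the separated molecules.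

Now the energy between the two sides of the equation, level by level in the same order. The list opens with a -28.1 kcal/mol reaction energy at B3LYP-D3(BJ)/def2-SVP in the gas phase, in electronic energy, between the separate, relaxed molecules of the two sides. Next comes a -28.6 kcal/mol reaction energy at B3LYP/def2-SVP//B3LYP-D3(BJ)/def2-SVP in the gas phase, in electronic energy, between the separate, relaxed molecules of the two sides. Then stands a -27.2 kcal/mol reaction energy at B3LYP-D3(BJ)/def2-TZVP//B3LYP-D3(BJ)/def2-SVP in the gas phase, in electronic energy, between the separate, relaxed molecules of the two sides. The second functional brings a -30.8 kcal/mol reaction energy at ωB97X-D/def2-SVP//B3LYP-D3(BJ)/def2-SVP in the gas phase, in electronic energy, between the separate, relaxed molecules of the two sides. The third gives a -29.9 kcal/mol reaction energy at M06-2X/6-311+G(d,p)//B3LYP-D3(BJ)/def2-SVP in the gas phase, in electronic energy, between the separate, relaxed molecules of the two sides in one basis set and a -29.2 kcal/mol reaction energy at M06-2X/def2-TZVP//B3LYP-D3(BJ)/def2-SVP in the gas phase, in electronic energy, between the separate, relaxed molecules of the two sides in the other.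

How big is each gap in the barrier against the geometry's own level? Start with the dispersion term: at B3LYP-D3(BJ)/def2-SVP, in electronic energy, the D3(BJ) dispersion term lowers the barrier, counted from the separated molecules, by 6.9 kcal/mol. For the change of basis set, going from B3LYP-D3(BJ)/def2-SVP to B3LYP-D3(BJ)/def2-TZVP//B3LYP-D3(BJ)/def2-SVP, in electronic energy in the gas phase, raises the barrier, counted from the separated molecules, by 5.4 kcal/mol. For the second functional, going from B3LYP-D3(BJ)/def2-SVP to ωB97X-D/def2-SVP//B3LYP-D3(BJ)/def2-SVP, in electronic energy in the gas phase, raises the barrier, counted from the separated molecules, by 2.1 kcal/mol. For the third functional, going from B3LYP-D3(BJ)/def2-SVP to M06-2X/6-311+G(d,p)//B3LYP-D3(BJ)/def2-SVP, in electronic energy in the gas phase, raises the barrier, counted from the separated molecules, by 6.4 kcal/mol. In its other basis set, going from B3LYP-D3(BJ)/def2-SVP to M06-2X/def2-TZVP//B3LYP-D3(BJ)/def2-SVP, in electronic energy in the gas phase, raises the barrier, counted from the separated molecules, by 7.7 kcal/mol.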